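How high is the barrier for `C[S@@H+:8][SiH2-:4]>>C[S:8][SiH3:4]`, and how far does that number differ from level to level?

Start with the bonds that have to change: Si4-H8 forms and S8-H8 breaks. H8 is the atom in transit, passing from S8 to Si4. On the left, S8 carries the methyl group, H8 and Si4, and the drawing puts a formal positive charge on S8 and a formal negative charge on Si4. On the right, both formal charges are gone: S8 carries the methyl group and Si4, and Si4 has three hydrogens, the former H8 among them. Si4 and S8 are joined in the drawing on both sides.

The step drawn here, read from left to right, is a shift of a hydrogen from sulfur to silicon in the Lewis adduct of a silylene with a single thiol molecule, the second half of the insertion into the S-H bond, computed in the gas phase.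

Your question can now be put precisely. How high does the saddle point between these two structures stand above the reactant? How much energy lies between the reactant and the product? And which numbers come from other levels on identical structures?

The saddle point and the minima on both sides were optimised at B3LYP-D3(BJ)/def2-SVP, and that is the level the structures belong to. Every other level here is a single point on those structures.

Unless something else is named, an energy here is an electronic energy at B3LYP-D3(BJ)/def2-SVP in the gas phase and a barrier is counted from the reactant at its lowest located minimum.

In the calculation, the shift of H8 meets a barrier that comes to 15.1 kcal/mol above the reactant at its lowest located minimum, in electronic energy at B3LYP-D3(BJ)/def2-SVP in the gas phase. Across the step as a whole, the optimised minima give a reaction energy that comes to -43.2 kcal/mol between the reactant and the product, each at its lowest located minimum, in electronic energy at B3LYP-D3(BJ)/def2-SVP in the gas phase.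

Now keep those structures and take one level after another. Single points on the saddle point and the minima yield a barrier that comes to 19.0 kcal/mol above the reactant at its lowest located minimum, in electronic energy at M06-2X/6-31G(d)//B3LYP-D3(BJ)/def2-SVP in the gas phase. For the two ends of the step, the same single points yield a reaction energy that comes to -46.1 kcal/mol between the reactant and the product, each at its lowest located minimum, in electronic energy at M06-2X/6-31G(d)//B3LYP-D3(BJ)/def2-SVP in the gas phase. With B3LYP-D3(BJ)/def2-SVP as the reference, M06-2X/6-31G(d)//B3LYP-D3(BJ)/def2-SVP gives a barrier, counted from the reactant at its lowest located minimum, that is 3.9 kcal/mol higher, in electronic energy in the gas phase.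

With another basis set, single points on the saddle point and the minima yield a barrier that comes to 18.1 kcal/mol above the reactant at its lowest located minimum, in electronic energy at M06-2X/def2-TZVP//B3LYP-D3(BJ)/def2-SVP in the gas phase. For the two ends of the step, they yield a reaction energy that comes to -45.0 kcal/mol between the reactant and the product, each at its lowest located minimum, in electronic energy at M06-2X/def2-TZVP//B3LYP-D3(BJ)/def2-SVP in the gas phase. With B3LYP-D3(BJ)/def2-SVP as the reference, M06-2X/def2-TZVP//B3LYP-D3(BJ)/def2-SVP gives a barrier, counted from the reactant at its lowest located minimum, that is 3.0 kcal/mol higher, in electronic energy in the gas phase.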